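`C/[N:7]=[CH:6]/[CH:8]=[CH:1]\[O:2][C:9](=O)N1CCOCC1`

A methyl group sits on the imine nitrogen N7, and N7 is double-bonded to C6, which otherwise carries only a hydrogen. C6 is joined by a single bond to C8, C8 is double-bonded to C1, and C1 bears the oxygen O2. O2 links C1 to C9, the carbon of a carbamate group, and C9 carries a carbonyl oxygen and the nitrogen of a morpholine ring. Each of the chain carbons C6, C8 and C1 bears one hydrogen, so the chain from N7 to O2 holds no substituent beyond the methyl group at its nitrogen end. Drawn in full, the step is `C/[N:7]=[CH:6]/[CH:8]=[CH:1]\[O:2][C:9](=O)N1CCOCC1>>C[N:7](/[CH:6]=[CH:8]\[CH:1]=[O:2])[C:9](=O)N1CCOCC1`. On the right-hand side C9, with its carbonyl oxygen and its morpholine nitrogen, sits on N7, which keeps the methyl group, and O2 has become the oxygen of an aldehyde at C1. N7-C9 forms and O2-C9 breaks. C6-C8 rises to a double bond and C1-O2 rises to a double bond, while N7-C6 drops to a single bond and C8-C1 drops to a single bond. The step drawn here, read from left to right, is a 1,5-shift of an acyl group from oxygen to nitrogen.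

From these structures one would expect the lone pair of N7 to attack C9 first. The forecaster pictured a tetrahedral-like geometry building up at C9 before O2-C9 would lengthen decisively. The forecaster argued that the morpholine nitrogen would donate into the carbonyl and make C9 a poorer electrophile. That donation should raise the barrier somewhat. The imine nitrogen should still be a reasonable nucleophile. O2 should also be a good leaving group, since its departure would be accompanied by formation of the carbon-oxygen double bond of the aldehyde. The forecaster judged the driving force to be large. It concluded that the transition state should not be displaced toward the product. The forecaster expected a central transition state. It expected the path to run in two stages as well, with bonding of N7 to C9 and then cleavage of O2-C9.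

The path can now be followed from the reactant end toward the product end, with C9 as the atom to watch. Throughout, energies are given in electronic energy at B3LYP-D3(BJ)/def2-SVP in the gas phase, unless something else is named, and a barrier is counted from the minimum at the reactant end of the path. For the two bonds at C9, bond orders are Wiberg bond orders in the IAO basis.

Where does the transition state lie? The transition state lies at 44% of the stretch of the path in which the bonds change. At that saddle point the atom to look at is C9, which both changing bonds share: 44% into the stretch of the path in which the bonds change, the electronic energy at B3LYP-D3(BJ)/def2-SVP in the gas phase stands at 14.5 kcal/mol above the minimum at the reactant end of the path; N7-C9 is 1.86 Å long (bond order 0.43), O2-C9 is 1.56 Å long (0.66). The blind forecast that the transition state would be central does not hold: judged by how far the bond changes have come, the transition state is early.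

How high is this saddle point? In the calculation, the climb to it comes out as a barrier of 14.5 kcal/mol in electronic energy above the minimum at the reactant end of the path at B3LYP-D3(BJ)/def2-SVP in the gas phase. Beside it stands a barrier of 16.5 kcal/mol in electronic energy above the minimum at the reactant end of the path at ωB97M-V/def2-TZVP//B3LYP-D3(BJ)/def2-SVP in the gas phase. For the height, the blind forecast of 27.0 kcal/mol for the barrier in electronic energy above the minimum at the reactant end of the path at B3LYP-D3(BJ)/def2-SVP in the gas phase was 12.5 kcal/mol too high.

Do the two bonds change together or one after the other? For the bond that forms, N7-C9 reaches half of its change at 46% of the stretch of the path in which the bonds change. For the bond that breaks, O2-C9 reaches half of its change at 59% of that stretch. As to the sequence, the blind forecast that N7-C9 would change before O2-C9 along the path has the numbers leaning in its favour: they put N7-C9 ahead, though not by enough on every measure for a firm call. The forecast that the path would run in two stages does not hold: the path runs in one stage.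

What remains of the link between C9 and O2 past the saddle point? 97% into the stretch of the path in which the bonds change, the electronic energy at B3LYP-D3(BJ)/def2-SVP in the gas phase stands at 1.8 kcal/mol below the minimum at the reactant end of the path; N7-C9 is 1.48 Å long (bond order 0.88), O2-C9 is 2.18 Å long (0.10). At 97% of that stretch the path is not yet at its end: the energy there lies 7.1 kcal/mol above the minimum at the product end of the path. The calculation gives a reaction energy of -8.9 kcal/mol in electronic energy between the minima at the two ends of the path at B3LYP-D3(BJ)/def2-SVP in the gas phase.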